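The forecaster could see the drawn structures, the bonds that change, the level and the medium, and it could see no number of the calculation. The reaction as drawn is `N[CH:3]1[NH:1][CH:9]([NH2:7])CO[CH2:4]1>>[H]/[N:1]=[CH:3]/N.[H]/[N:7]=[CH:9]/CO[CH3:4]`. The reactant is a saturated ring of six atoms: C3, N1, C9, a methylene carbon, an oxygen and C4. An amino group stands on C3, and the amino nitrogen on C9 is N7, which carries H7. What has to happen can be read off the drawing. H7 moves from N7 to C4, so C4-H7 forms and N7-H7 breaks. C9-N1 and C3-C4 break, so the ring falls apart, and C9-N7 and C3-N1 each rise to a double bond. C4 ends as a methyl group. H7, N7, C9, N1, C3 and C4 are the reacting atoms, and they make up a ring of six atoms in the transition state.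

What could be reasoned from this alone? The forecaster reasoned that the step would be costly because single bonds are lost on balance. It expected the new double bonds to repay much of that cost. It also expected the amino group on C3 to ease the climb through conjugation with the emerging C3-N1 double bond. The forecaster inferred a figure for the barrier from that balance. The forecaster expected H7 to stand roughly midway between N7 and C4 at the saddle point. C3-C4 was thought to be clearly broken yet short of full separation. The forecaster reasoned that bond making and breaking would balance at the saddle and that the transition state would be central.

How high is the climb? One convention has to be fixed before that can be answered. Energies are given in electronic energy at B3LYP-D3(BJ)/def2-SVP in the gas phase, unless something else is named, and a barrier is counted from the minimum at the reactant end of the path. For this ring the calculation gives a barrier of 76.6 kcal/mol in electronic energy above the minimum at the reactant end of the path at B3LYP-D3(BJ)/def2-SVP in the gas phase. The blind forecast of 52.0 kcal/mol for the barrier in electronic energy above the minimum at the reactant end of the path at B3LYP-D3(BJ)/def2-SVP in the gas phase was 24.6 kcal/mol too low.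

The next question is where H7 stands at the saddle point. On the nitrogen side the path opens with an N7-H7 distance of 1.02 Å at the reactant end of the path and arrives at an N7-H7 distance of 1.23 Å at the transition state. The forecast of 1.30 Å for N7-H7 was 0.07 Å too long, which counts as a hit. The transfer also has to be judged from the carbon side, where the optimised structure has a C4-H7 distance of 1.52 Å, set beside a C4-H7 distance of 1.11 Å at the product end of the path.

What of the carbon-carbon bond of the ring? It stands at a C3-C4 distance of 1.53 Å at the reactant end of the path and reaches a C3-C4 distance of 2.59 Å at the transition state. The forecast of 2.15 Å for C3-C4 was 0.44 Å too short. And the carbon-nitrogen bond that has to break? Here the computed values are a C9-N1 distance of 1.47 Å at the reactant end of the path and a C9-N1 distance of 1.74 Å at the transition state.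

Distances leave open how far each bond has come, and that needs a measure of bonding. The bond orders are of Wiberg's kind, in the IAO basis and the charges are IAO charges. The bond order of C9-N1 at the transition state, 0.63, is larger than that of C3-C4, 0.18. C3-C4 stands at 82% of its change in bond order at the transition state, and C9-N1 stands at 36% of its change in bond order. For the moving hydrogen, N7-H7 stands at 42% of its change in bond order, and C4-H7 stands at 40% of its change in bond order. Does charge gather on the receiving carbon? That atom carries a charge of -0.06 e on C4 at the reactant end of the path and a charge of -0.37 e on C4 at the transition state. The path runs in one stage.

What remains is the look of the saddle point as a whole. On average the four forming and breaking bonds stand at 50% of their change in bond order at the transition state. The blind forecast that the transition state would be central holds: the saddle point is central. B3LYP-D3(BJ)/def2-SVP puts this step's barrier too low: on the same geometries ωB97M-V/def2-TZVP gives 85.0 kcal/mol.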